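Read from the drawn structures, the case is this. In `Cl[C:8]#[N+:6][O-:7]` the carbon C8 carries a chlorine atom and is joined to N6, which bears the formal positive charge, while O7 bears the negative one. In `CO/[CH:2]=[CH:3]\C` the alkene carbon C2 carries a methoxy group and C3 a methyl group, on the same side of the double bond. The product `CO[C@H:2]1[C:8](Cl)=[N:6][O:7][C@H:3]1C` is a ring of five atoms. C8-C2 forms and O7-C3 forms in the same step, C8-N6 drops to a double bond, and C2-C3 drops to a single bond. The methoxy and methyl groups remain on the same side of the new ring.

The forecaster reasoned that the chlorine on the dipole carbon should make that carbon more electrophilic. It reasoned that pairing this carbon with an alkene bearing a methoxy group would place the barrier at the low end of what such additions usually show. The forecaster thought that the two substituents on one side of the alkene would push the barrier up again slightly. For the reaction energy, the forecaster argued that trading two pi bonds for two sigma bonds in a five-membered ring should release much energy, and that the loss of dipolar character would add to this.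

A convention is needed at this point: barriers are counted from the separated molecules; unless something else is named they are given in electronic energy, in the gas phase, at ωB97M-V/def2-TZVP//B3LYP-D3(BJ)/def2-SVP. For the saddle point, whose reacting atoms form a ring of five atoms, the calculation gives a barrier in electronic energy above the separated molecules at ωB97M-V/def2-TZVP//B3LYP-D3(BJ)/def2-SVP in the gas phase that comes to 12.2 kcal/mol. On that quantity, the blind forecast of 12.0 kcal/mol for the barrier in electronic energy above the separated molecules at ωB97M-V/def2-TZVP//B3LYP-D3(BJ)/def2-SVP in the gas phase was 0.2 kcal/mol too low, which counts as a hit. The blind forecast of -44.0 kcal/mol for the reaction energy in electronic energy between the separate, relaxed molecules of the two sides at ωB97M-V/def2-TZVP//B3LYP-D3(BJ)/def2-SVP in the gas phase was 14.7 kcal/mol too high.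

The same saddle point can be quoted in other kinds of energy. With vibrations included at their lowest level, going from electronic energy to electronic energy with zero-point energy at B3LYP-D3(BJ)/def2-SVP in the gas phase moves the barrier, counted from the separated molecules, by 0.8 kcal/mol, which counts as about the same. One step on, going from electronic energy to enthalpy at B3LYP-D3(BJ)/def2-SVP in the gas phase moves the barrier, counted from the separated molecules, by 0.2 kcal/mol, which counts as about the same. The free energy of activation is the difference in free energy between the saddle point and its reference state, with thermal and entropic terms included at a stated temperature and standard state. In its plainest form, going from electronic energy to free energy (harmonic, 1 atm) at B3LYP-D3(BJ)/def2-SVP in the gas phase raises the barrier, counted from the separated molecules, by 14.4 kcal/mol, and the result is a barrier in free energy (harmonic, 1 atm) above the separated molecules at ωB97M-V/def2-TZVP//B3LYP-D3(BJ)/def2-SVP in the gas phase that comes to 26.7 kcal/mol. With the other treatment of the low modes the computed value is a barrier in free energy (low modes after Grimme, 1 atm) above the separated molecules at ωB97M-V/def2-TZVP//B3LYP-D3(BJ)/def2-SVP in the gas phase that comes to 25.5 kcal/mol. Changing the standard state as well leaves a barrier in free energy (low modes after Grimme, 1 M) above the separated molecules at ωB97M-V/def2-TZVP//B3LYP-D3(BJ)/def2-SVP in the gas phase that comes to 23.6 kcal/mol.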